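The forecaster could see the two drawn structures, the list of bonds that change, and the name of the method. It could see no energy, no distance and no bond order. In the drawing, partner A is `[H]/[C-:4]=[O+:1]\C(N)=C\N`, which bears O1 and C4, and partner B is `C#[CH:9]`, which bears H9 and C9. C4 carries one hydrogen and a formal negative charge next to the formally positive O1. On the way to `C#[C:9][CH2:4][O:1]/C(N)=C/N`, C9-H9 breaks while C4-H9 forms and C4-C9 forms, so the three reacting atoms make a ring of three.

What kind of event did the forecaster picture? The forecaster reasoned that C4 is a carbene carbon fed by the lone pair of O1 and by the two amino groups beyond it. It reasoned that H9 is acidic because C9 is an alkyne carbon. From that pairing it expected C4 to reach for H9 as in a proton transfer, and it expected C9 to attach to C4 only beyond the saddle point. The bond from C4 to H9 should then be stretched but on its way at the saddle point, and the distance from C4 to C9 should still be long.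

How high a barrier did that suggest? The forecaster thought that the oxygen would make insertion harder than for a bare carbene, but it thought that the acidity of H9 and the nucleophilic nature of C4 would compensate. It expected a very exothermic step, since two new sigma bonds are made. The forecaster concluded that the transition state would therefore be early.

Where do the atoms stand at the saddle point? For the hydrogen in flight, the calculation gives a C4-H9 distance of 1.27 Å at the transition state, and the forecast of 1.40 Å for C4-H9 is 0.13 Å longer than the calculated value and counts as a hit. The bond that H9 leaves shows a C9-H9 distance of 1.42 Å.

How close are the two carbon atoms? The calculation gives a C4-C9 distance of 2.35 Å, and the forecast of 2.30 Å for C4-C9 is 0.05 Å shorter than the calculated value and counts as a hit.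

How far have the bonds come? Here the bond orders are of Wiberg's kind, in the IAO basis and the charges are IAO charges, at B3LYP-D3(BJ)/def2-SVP. By this count C4-H9 has made 59% of its change in bond order at the transition state, and C9-H9 has made 59% of its change in bond order. For the carbon-carbon contact, C4-C9 has made 36% of its change in bond order. Over the set, the three forming and breaking bonds have made 51% of their change in bond order on average. On the position of the saddle point: the blind forecast that the transition state would be early does not hold: this is a central transition state.

What does the motion at the saddle point consist of? The calculation finds a single imaginary frequency of 1332i cm-1. In it C9-H9 makes up 69% of the stretching of the three forming and breaking bonds in the imaginary mode, and C4-C9 makes up 0% of the stretching of the three forming and breaking bonds in the imaginary mode.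

What does the step release? From here on, energies are given in electronic energy at M06-2X/def2-TZVP//B3LYP-D3(BJ)/def2-SVP in the gas phase, unless something else is named, and a barrier is counted from the complex of the two partners. The calculation gives a reaction energy in electronic energy between the minima at the two ends of the path at M06-2X/def2-TZVP//B3LYP-D3(BJ)/def2-SVP in the gas phase that comes to -74.1 kcal/mol.

How high is the climb? The calculation gives a barrier in electronic energy above the complex of the two partners at ωB97M-V/def2-TZVP//B3LYP-D3(BJ)/def2-SVP in the gas phase that comes to 18.4 kcal/mol. Beside it stands a barrier in electronic energy above the complex of the two partners at M06-2X/def2-TZVP//B3LYP-D3(BJ)/def2-SVP in the gas phase that comes to 18.1 kcal/mol. On the barrier: the blind forecast of 16.0 kcal/mol for the barrier in electronic energy above the complex of the two partners at M06-2X/def2-TZVP//B3LYP-D3(BJ)/def2-SVP in the gas phase lies 2.1 kcal/mol under the calculated value.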